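What sits on the reacting atoms? The reaction as drawn is `COC(=O)C[C:7](=[O:9])[CH2:1][SiH:3](C)C>>COC(=O)C[C:7]([O:9][SiH:3](C)C)=[CH2:1]`. On the left, C7 is a ketone carbon: it carries O9 by a double bond, and its two other neighbours are the methylene C1 and a second methylene that links it to a methyl ester group. C1 carries two hydrogens and joins C7 to Si3. Si3 carries one hydrogen and two methyl groups, and its fourth neighbour is C1. O9 has C7 as its sole neighbour.

What stands on the right? The product is a silyl enol ether, `[CH2:1]=[C:7](CC(=O)OC)[O:9][SiH:3](C)C`. Here O9 links Si3 to C7, and C7 carries C1 by a double bond. The link from C7 to the methylene next to the ester group is still in place.

The step drawn here, read from left to right, is a 1,3-shift of a silyl group from carbon to oxygen.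

Which bonds change? Si3-O9 forms and Si3-C1 breaks. C1-C7 rises to a double bond, and C7-O9 drops to a single bond. That makes one bond formed, one broken and two that change order. Each of the atoms C1, C7, O9 and Si3 stands in two of these four bonds.

What stays as it is? The methyl ester group is drawn alike on both sides, and so is the methylene between it and C7. The hydrogen and the two methyl groups stay on Si3. The two hydrogens stay on C1, which becomes the methylene end of the new double bond. One molecule goes over into one molecule, and both structures are drawn without formal charges.

How does each reacting atom end up? C7 has three neighbours on both sides, and its double bond passes from O9 to C1. Si3 has four neighbours on both sides, and one of them changes from the carbon C1 to the oxygen O9. O9 goes from one neighbour to two. C1 goes from four neighbours to three.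

Counted from the minimum at the reactant end of the path, the energies are electronic, at B3LYP-D3(BJ)/def2-SVP in the gas phase; how far a bond has come is measured by the share made of its change in Wiberg bond order from end to end of the path. 34.6 kcal/mol up to the saddle point, -6.5 kcal/mol from end to end of the path. The saddle point has Si3-O9 at 2.00 Å (bond order 0.37) and Si3-C1 at 2.29 Å (bond order 0.36).

There the two forming and breaking bonds have come 52% of their way on the mean; in its class, 56 steps computed alike, the median is 54% and eight of ten lie between 52% and 55%: this step lies at the lower edge of that span, within a point of its end. These steps split at their median reaction energy, -7.7 kcal/mol: the more downhill half has its saddle points at a median of 54%, the other half at 54%: within a point of each other: in this class the two halves do not part; this step is of the less downhill half. Three classes, computed alike and ordered by their median reaction energies, each with that median and, behind it, the median of how far the bonds have come at its saddle points: 74 steps of the kind a 1,2-shift of hydrogen in a singlet carbene: -53.6 kcal/mol, 48%; this step's own class, 56 steps: -7.7 kcal/mol, 54%; 75 steps of the kind a 1,3-shift of a silyl group from nitrogen to oxygen: +4.7 kcal/mol, 50%. On a next step of this step's class allow for 2 points to either side of the class's median: eight of ten or more of its steps lie within that.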